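Two oxygen-bearing groups stand at or beside the reacting carbons in `COC(=O)[C@@:5]12[C@@H](OC)C[C@@H:1]([CH:3]=[CH:2]1)[O:7][C:4]2=O>>COC(=O)[C:5]1=[CH:2][CH:3]=[CH:1]C[C@@H]1OC.O=[C:4]=[O:7]`: C5 carries a methyl ester group, and the carbon bonded to C5 in the saturated bridge carries a methoxy group and one hydrogen. The step drawn here, read from left to right, is a retro-Diels-Alder loss of carbon dioxide from the bicyclic adduct of a 2-pyrone and an alkene. In the reactant, C5 and C1 are the two bridgehead carbons, and three two-atom bridges join them. One bridge is the alkene pair, with C2 bonded to C5 and C3 bonded to C1. The second is the lactone unit, with the carbonyl carbon C4 bonded to C5 and the ring oxygen O7 bonded to C1. The third is the methoxy-bearing carbon, bonded to C5, and a methylene carbon, bonded to C1. C5 has no hydrogen: its four bonds go to the ester carbon, C4, C2 and the methoxy-bearing carbon. C1 bears one hydrogen, and its other partners are O7, C3 and the methylene carbon. Two bonds break: C5-C4 and C1-O7. The lactone bridge leaves as carbon dioxide, `O=[C:4]=[O:7]`, in which O7-C4 rises to a double bond. C5-C2 rises to a double bond, C3-C1 rises to a double bond, and C2-C3 drops to a single bond. The product ring, `COC(=O)[C:5]1=[CH:2][CH:3]=[CH:1]C[C@@H]1OC`, is six-membered and holds C5, C2, C3, C1, the methylene carbon and the methoxy-bearing carbon. C5 and C1 are stereocentres in the reactant and alkene carbons in this diene. One level serves throughout, B3LYP-D3(BJ)/def2-SVP, and the energies are electronic; each barrier stands above the reactant at its lowest located minimum; no structure was relaxed in a solvent model: each such model acts on the gas-phase geometries as they are. From the gas phase to a conductor-like polarizable continuum model of acetonitrile this step's barrier goes from 27.8 kcal/mol to 26.7 kcal/mol; the shift with the change of medium is -1.1 kcal/mol. Across the 400 steps counted in this class, the shift of the barrier has -1.8 kcal/mol as its median and -2.4 kcal/mol to -0.8 kcal/mol as the span of eight in ten; this step belongs to those counted and lies within that span. When a further step of the class is taken up, its barrier in the gas phase less 1.8 kcal/mol stands for the one in the conductor-like model of acetonitrile; the margin that goes with the estimate is 1.0 kcal/mol, the span's greatest distance from the median; the margin speaks of the shift alone and leaves open whether the continuum model is right; the margin of this class is larger than half of its median shift (1.0 kcal/mol against 1.8 kcal/mol): in eight of ten counted steps the barrier shifts the same way, by -2.4 kcal/mol at one end and -0.8 kcal/mol at the other. For the step at hand, 27.8 kcal/mol less 1.8 kcal/mol gives 26.0 kcal/mol; in the conductor-like model of acetonitrile the calculation finds 26.7 kcal/mol; the gap, 0.7 kcal/mol, lies inside the margin; had nothing been taken off, 1.1 kcal/mol would lie between the two.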